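Start with what sits on the reacting atoms in `CC/[CH:8]=[CH:1]\[CH:3]=[CH2:5].CCOC(=O)[C:6]#[CH:4]>>CCOC(=O)[C:6]1=[CH:4][CH2:5][CH:3]=[CH:1][C@H:8]1CC`. The ethyl group sits on C8, and the double bond C1-C8 is drawn cis. C5 is a bare methylene end. On the alkyne, the ester group sits on C6, while C4 carries a hydrogen. Which bonds must change? Two new bonds form, C5-C4 and C8-C6. C3-C1 rises to a double bond, while C5-C3 and C1-C8 drop to single bonds. The product is a six-membered ring with the ester group on C6 and the ethyl group on C8.

As drawn, from left to right, this step is a Diels-Alder reaction with an alkyne as the dienophile. Turning an acyl group about its bond to the alkyne carbon can give more than one saddle point, and only one of them is given here, so its barrier is not shown to be the lowest; in a check of twelve reactions of ester and ketone alkynes (b3lyp-d3bj with def2-svp, three starts each, one group turned) two or three were found, the next about as high as the lowest on ten.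

How high would you put the barrier from these structures alone? The forecaster judged that an alkyne would be a somewhat poorer dienophile than an alkene. It reasoned that the diene would have to adopt its reactive conformation. It thought that the ethyl group on C8 would make that conformation more costly. The forecaster expected the ester group to lower the barrier through polarization, and it expected the terminal alkyne to be easy to approach. It concluded that the ethyl group would push the barrier upward slightly.

And the reaction energy? The forecaster reasoned that two pi bonds would become two sigma bonds. It thought that one pi bond of the alkyne would stay in the ring beside the ester group. It expected a stronger release of energy than with an alkene partner, since the linear alkyne would bend into an alkene.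

Now to the calculation. What follows is electronic energy at ωB97M-V/def2-TZVP on geometries from B3LYP-D3(BJ)/def2-SVP in the gas phase, with each barrier counted from the separated molecules, wherever nothing else is named. For this step the calculation finds a barrier that comes to 22.3 kcal/mol above the separated molecules, in electronic energy at ωB97M-V/def2-TZVP//B3LYP-D3(BJ)/def2-SVP in the gas phase. The blind forecast of 23.0 kcal/mol for the barrier in electronic energy above the separated molecules at ωB97M-V/def2-TZVP//B3LYP-D3(BJ)/def2-SVP in the gas phase proved 0.7 kcal/mol too high, which counts as a hit.

But which barrier do you mean? Bare electronic energy is only your starting point. With zero-point energy you arrive at a barrier that comes to 23.6 kcal/mol above the separated molecules, in electronic energy with zero-point energy at ωB97M-V/def2-TZVP//B3LYP-D3(BJ)/def2-SVP in the gas phase. Enthalpy brings a barrier that comes to 23.0 kcal/mol above the separated molecules, in enthalpy at ωB97M-V/def2-TZVP//B3LYP-D3(BJ)/def2-SVP in the gas phase.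

The free energy of activation is the free energy of the saddle point minus that of the separated molecules in their standard state. Here you get a barrier that comes to 36.8 kcal/mol above the separated molecules, in free energy (harmonic, 1 atm) at ωB97M-V/def2-TZVP//B3LYP-D3(BJ)/def2-SVP in the gas phase. A different treatment of the low modes gives a barrier that comes to 37.5 kcal/mol above the separated molecules, in free energy (low modes after Grimme, 1 atm) at ωB97M-V/def2-TZVP//B3LYP-D3(BJ)/def2-SVP in the gas phase. What about the standard state? The harmonic treatment now gives a barrier that comes to 34.9 kcal/mol above the separated molecules, in free energy (harmonic, 1 M) at ωB97M-V/def2-TZVP//B3LYP-D3(BJ)/def2-SVP in the gas phase. The treatment of the low modes gives a barrier that comes to 35.6 kcal/mol above the separated molecules, in free energy (low modes after Grimme, 1 M) at ωB97M-V/def2-TZVP//B3LYP-D3(BJ)/def2-SVP in the gas phase.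

What happens when you change the level of theory? Level after level on the same structures (the saddle point and the minima on both sides, from B3LYP-D3(BJ)/def2-SVP), the barrier in electronic energy above the separated molecules in the gas phase reads 14.9 kcal/mol at B3LYP-D3(BJ)/def2-SVP, 18.4 kcal/mol at B3LYP-D3(BJ)/def2-TZVP, 20.6 kcal/mol at M06-2X/6-311+G(d,p), 21.9 kcal/mol at M06-2X/def2-TZVP and 22.3 kcal/mol at ωB97M-V/def2-TZVP. Start with the plainest comparison: in electronic energy in the gas phase, the change from B3LYP-D3(BJ)/def2-SVP to B3LYP-D3(BJ)/def2-TZVP//B3LYP-D3(BJ)/def2-SVP raises the barrier, counted from the separated molecules, by 3.5 kcal/mol. Next, in electronic energy in the gas phase, the change from B3LYP-D3(BJ)/def2-SVP to M06-2X/6-311+G(d,p)//B3LYP-D3(BJ)/def2-SVP raises the barrier, counted from the separated molecules, by 5.7 kcal/mol. And for the third pair, in electronic energy in the gas phase, the change from B3LYP-D3(BJ)/def2-SVP to M06-2X/def2-TZVP//B3LYP-D3(BJ)/def2-SVP raises the barrier, counted from the separated molecules, by 7.0 kcal/mol.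

Where does the step lead? It ends with a reaction energy that comes to -68.2 kcal/mol between the minima at the two ends of the path, in electronic energy at ωB97M-V/def2-TZVP//B3LYP-D3(BJ)/def2-SVP in the gas phase. A second value is a reaction energy that comes to -68.5 kcal/mol between the minima at the two ends of the path, in electronic energy at B3LYP-D3(BJ)/def2-SVP in the gas phase. The step also has a reaction energy that comes to -70.7 kcal/mol between the separate, relaxed molecules of the two sides, in electronic energy at ωB97M-V/def2-TZVP//B3LYP-D3(BJ)/def2-SVP in the gas phase. The blind forecast of -50.0 kcal/mol for the reaction energy in electronic energy between the separate, relaxed molecules of the two sides at ωB97M-V/def2-TZVP//B3LYP-D3(BJ)/def2-SVP in the gas phase proved 20.7 kcal/mol too high.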